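Student: Here is `[H]/[N:8]=[C:4](N)/[C:5](C)=[CH:3]\C.C[CH3:7]>>C[CH:3]([C:5](C)=[C:4](N)[NH2:8])[CH2:7]C`: which bonds have to be made and broken, and how high is the barrier?

Tutor: The steps of one class all share one pattern of changing bonds between the same elements; in this step a carbon-carbon bond forms, a hydrogen-nitrogen bond forms, a carbon-hydrogen bond breaks, a carbon-carbon single bond becomes a double bond, a carbon-carbon double bond becomes a single bond and a carbon-nitrogen double bond becomes a single bond; the members are steps that start from two molecules, taken from a public data set and computed anew. The sorting looks at the changing bonds and at which of them share an atom, at nothing beyond in the molecules; the members hold up to 9 non-hydrogen atoms.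

The bonds to be made are C3-C7 and N8-H7, and the bond to be broken is C7-H7. One reactant, `[H]/[N:8]=[C:4](N)/[C:5](C)=[CH:3]\C`, is an unsaturated amidine. Its backbone runs N8, C4, C5, C3, with one double bond between N8 and C4 and another between C5 and C3. N8 bears one hydrogen, C4 an amino group, C5 a methyl group, and C3 one hydrogen and a methyl group. The other reactant, `C[CH3:7]`, is ethane: C7 is one of its two carbons, and H7 is one of the three hydrogens on C7. At the saddle point the reacting atoms C3, C5, C4, N8, H7 and C7 form a ring of six atoms. Along the backbone, C4-N8 drops to a single bond, C4-C5 rises to a double bond and C3-C5 drops to a single bond. The product, `C[CH2:7][CH:3](C)[C:5](C)=[C:4](N)[NH2:8]`, bears an ethyl group on C3, and N8 is now an amino group, which gives C4 two amino groups beside its double bond to C5.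

Electronic energies in the gas phase, barriers from the separated molecules; both levels on geometries from B3LYP-D3(BJ)/def2-SVP. 54.0 kcal/mol at M06-2X/def2-TZVP, 54.8 kcal/mol at ωB97M-V/def2-TZVP: this step's barrier moves by +0.8 kcal/mol between the two. The class's own record, 51 steps computed alike: a median move of +0.7 kcal/mol, eight of ten from -0.1 kcal/mol to +1.1 kcal/mol: this step lies inside that span. Between M06-2X/def2-TZVP and ωB97M-V/def2-TZVP the class moves by +0.7 kcal/mol in the median, less than the scatter around it: what counts on a next step of this class computed alike is the allowance, 0.8 kcal/mol around the barrier at M06-2X/def2-TZVP with the median added: it held in eight of ten or more of these steps. This step's own barriers, 54.0 kcal/mol at M06-2X/def2-TZVP and 54.8 kcal/mol at ωB97M-V/def2-TZVP, differ by 0.8 kcal/mol; once the median is added the distance is 0.1 kcal/mol (the sum: 54.7 kcal/mol): within the allowance. This step is itself among the 51 steps counted.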